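What sits on the reacting atoms, and what sits beside them? The drawing settles that: `CC(C)O[C:9]1=[CH:4][C@H:7]([SiH3:6])[CH:8]=[CH:3]1>>CC(C)O[C:9]1=[CH:3][C@@H:8]([SiH3:6])[CH:7]=[CH:4]1`. On the left stands a five-membered carbon ring. C7 is its one saturated carbon, and it bears the silyl group and a hydrogen. Its ring neighbours are C4 and C8, each part of a double bond: C4 is doubly bonded to C9, and C8 to C3. C9 bears the isopropoxy group through oxygen, and C3 is bonded to C9, which closes the ring.

What has to change? Si6-C8 forms and Si6-C7 breaks. C7-C4 rises to a double bond and C8-C3 drops to a single bond. C3-C9 rises to a double bond and C9-C4 drops to a single bond. The step drawn here, read from left to right, is a [1,5]-sigmatropic shift of a silyl group around a cyclopentadiene ring.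

Two questions stay open. How high is the barrier to this shift? And how much does that number depend on the level used? The saddle point and the minima on both sides were optimised at B3LYP-D3(BJ)/def2-SVP in the gas phase, and every other level named here is a single point on those geometries. The level is B3LYP-D3(BJ)/def2-SVP in the gas phase and the energies are given in electronic energy, unless something else is named; a barrier is counted from the reactant at its lowest located minimum.

Start with the level of the geometries themselves: the calculation gives a 16.4 kcal/mol barrier in electronic energy above the reactant at its lowest located minimum at B3LYP-D3(BJ)/def2-SVP in the gas phase. What do the single points say? One of them yields a 14.2 kcal/mol barrier in electronic energy above the reactant at its lowest located minimum at M06-2X/def2-TZVP//B3LYP-D3(BJ)/def2-SVP in the gas phase. The other yields a 16.2 kcal/mol barrier in electronic energy above the reactant at its lowest located minimum at ωB97X-D/def2-TZVP//B3LYP-D3(BJ)/def2-SVP in the gas phase.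

A sceptic also asks about the two ends of the step. The plain structures of the two sides differ only in the stereo mark at the carbon that bears silicon, and they are mirror images. What energy separates them? The geometry's own level has a reaction energy in electronic energy between the separate, relaxed molecules of the two sides at B3LYP-D3(BJ)/def2-SVP in the gas phase that comes to 0.0 kcal/mol. The single points have a reaction energy in electronic energy between the separate, relaxed molecules of the two sides at M06-2X/def2-TZVP//B3LYP-D3(BJ)/def2-SVP in the gas phase that comes to 0.0 kcal/mol, and a reaction energy in electronic energy between the separate, relaxed molecules of the two sides at ωB97X-D/def2-TZVP//B3LYP-D3(BJ)/def2-SVP in the gas phase that comes to 0.1 kcal/mol.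

What, then, is the shift of each barrier against the level of the geometries? Take the levels in the same order: in electronic energy in the gas phase, the change from B3LYP-D3(BJ)/def2-SVP to M06-2X/def2-TZVP//B3LYP-D3(BJ)/def2-SVP lowers the barrier, counted from the reactant at its lowest located minimum, by 2.2 kcal/mol. Turning to the remaining level, in electronic energy in the gas phase, the change from B3LYP-D3(BJ)/def2-SVP to ωB97X-D/def2-TZVP//B3LYP-D3(BJ)/def2-SVP moves the barrier, counted from the reactant at its lowest located minimum, by 0.2 kcal/mol, which counts as about the same.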